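`N#Cc1cccc([C:4]#[N+:6][O-:7])c1.C[C:9]#[CH:8]>>C[c:9]1[o:7][n:6][c:4](-c2cccc(C#N)c2)[cH:8]1`

`Fc1ccc([C:4]#[N+:6][O-:7])cc1.C[C:9]#[CH:8]>>C[c:9]1[o:7][n:6][c:4](-c2ccc(F)cc2)[cH:8]1`

One class holds both reactions shown: taken from left to right as drawn, either one is a 1,3-dipolar cycloaddition of a nitrile oxide to an alkyne.

The 3-cyanophenyl member and the 4-fluorophenyl member share one left-hand partner, propyne, whose triple bond C8-C9 joins the terminal carbon C8 to the methyl-bearing carbon C9. The other left-hand partner in each member is an aryl nitrile oxide: a chain C4-N6-O7 with a triple bond C4-N6, a formal positive charge on N6 and a formal negative charge on O7. The right-hand side of each member holds a single molecule, an isoxazole, with a five-membered ring of C4, N6, O7, C9 and C8. That side has two bonds which the left-hand side lacks: C4-C8 and O7-C9. The triple bonds C4-N6 and C8-C9 are gone as triple bonds, each pair of atoms remaining linked within the ring, and the two formal charges are gone. The one group that is changed from one member to the other is the aryl group on C4, a 3-cyanophenyl group in one and a 4-fluorophenyl group in the other. On both sides of each reaction it is bonded directly to C4, an atom whose bonds change. The cyano group and the fluorine atom sit further off, meta and para respectively to the benzene-ring carbon bonded to C4.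

Structures are not part of the comparison: reactants and products are the gas-phase ones in both media; what is compared throughout is the electronic reaction energy at B3LYP-D3(BJ)/def2-SVP; a reaction energy is, for both members, the difference between the separate, relaxed molecules of the two sides, left-hand side subtracted from right-hand side; lower means more negative or less positive, and a lower member is named only where the two differ by more than 1.0 kcal/mol. The reaction energies in the gas phase are -83.4 kcal/mol (the 3-cyanophenyl member) and -82.0 kcal/mol (the 4-fluorophenyl member); the two differ by 1.4 kcal/mol, with the 3-cyanophenyl member the lower. In a conductor-like polarizable continuum model of toluene the 3-cyanophenyl member shows a reaction energy of -82.3 kcal/mol, the 4-fluorophenyl member one of -81.0 kcal/mol: the 3-cyanophenyl member is lower in reaction energy by 1.3 kcal/mol. The difference, the 4-fluorophenyl member's reaction energy less the 3-cyanophenyl member's, is itself a reaction energy: that of a formal exchange, the 4-fluorophenyl member's reaction run forwards and the 3-cyanophenyl member's run backwards. The 3-cyanophenyl member's reaction energy shifts by +1.1 kcal/mol between the gas phase and the conductor-like model of toluene; the 4-fluorophenyl member's shifts by +1.0 kcal/mol; that takes the difference from +1.4 kcal/mol to +1.3 kcal/mol: a change of 0.1 kcal/mol. For this class the count runs over 245 pairs, which draw on 172 reactions: by size, reaction energies shift by 1.2 kcal/mol in the median and differences change by 0.2 kcal/mol; eight in ten differences change by no more than 0.4 kcal/mol; a lower member is named in the gas phase in 156 pairs; in the conductor-like model of toluene that member stays lower in 147, gives way in none, and the call is too close in 9; this pair is one of the pairs counted for the class. In the case of one more pair from this class, take the difference as it stands in the gas phase and use that value in the conductor-like model of toluene: eight pairs out of ten stay within 0.4 kcal/mol; in 147 of the 156 ranked pairs the lower member stays the same; a difference changes by 0.2 kcal/mol in the median, a reaction energy on its own shifts by 1.2 kcal/mol: at least twice as much; whether the continuum model is right in itself, these counts do not say. This pair: a change of 0.1 kcal/mol in the difference, within the 0.4 kcal/mol that covers eight pairs in ten; the 3-cyanophenyl member stays the lower member, in the gas phase and in the conductor-like model of toluene.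

How often such an estimate holds was counted on some computed cases of the class; for further cases it may hold less often.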